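How high is the barrier for this ring to move? I turn to the drawing. `CO[C@@H]1[C@H](C2CC2)C=C[C:7]([N:5]2[CH2:9][C@H:2]([N:10]([CH2:8][CH2:3]2)[C:6]([C@@H]2CCCC[C@H]2C(NC2(C#N)CC2)=O)=[O:1])[CH3:4])=C1` Both energies and geometries were computed with a neural network potential named OrbMol v2. I trace the moving part first: C3-C8-N10-C2-C9-N5, with nitrogen at N5 and at N10. The motion is a piperazine ring passing out of its chair. I walk around its substituents. C2 carries the methyl group C4. N10 carries the carbonyl carbon C6, which holds oxygen O1. From C6 the chain runs on to a cyclohexane ring, and that ring bears an amide ending in a cyanocyclopropyl group. N5 carries C7, a member of a cyclohexadiene ring with methoxy and cyclopropyl groups on it.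

The drawing leaves me some questions. Where do C4 and C7 stand at the start? What shape does the ring reach? How deep is the pucker at each point? What happens at N5, whose bonds go to C3, C9 and C7? Does the amide tilt about N10-C6? Does the ring on N5 stay still?

C4 on C2 is equatorial and C7 on N5 is equatorial in the starting chair. A chair stands at the start and a boat-like form at the end. In the chair the ring's puckering amplitude is 0.58 Å, at the top of the barrier 0.63 Å, in the boat-like form 0.75 Å. The angle sum at N5 moves from about 335° through 360° at the top of the barrier to about 345°. At the top of the barrier the tilt about N10-C6, counted from flat, comes to about 10°. The group joined through C7-N5 turns as well.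

That settles the shape, and I ask where the numbers come from. The potential stands in for ωB97M-V/def2-TZVPD. Now I take up the energies. Barriers start from the starting form, as gas-phase electronic energy, except where stated. The climb from the chair takes an 8.3 kcal/mol barrier in electronic energy. The path started from one initial conformer. The step ends 4.5 kcal/mol above its start in electronic energy. I also note a barrier of 3.8 kcal/mol in electronic energy for the way back. For the free energy picture I write down 7.9 kcal/mol as the free energy of activation at 298 K (low modes treated after Grimme). In free energy at 298 K, end minus start is 4.8 kcal/mol. I keep the limit of this walk in view. This is the first leg of a ring inversion; the way on to the other chair was not computed.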